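What a forecaster had in hand for this step was the drawn structures, the bonds that change, the level, the medium and the question asked; no number from the calculation was in view. The drawn reaction is `C[N:5]1[C:7](=[O:2])[C:1](=O)[C:9](Cl)=[C:3]1c1ccc(F)cc1>>C/[N:5]=[C:3](\c1ccc(F)cc1)[C:9](Cl)=[C:1]=O.[C-:7]#[O+:2]`. As drawn, from left to right, this step is a loss of carbon monoxide from a pyrrole-2,3-dione to an imidoylketene.

The reactant holds a five-membered ring of one nitrogen and four carbons. C7 carries O2 and is bonded to N5 and C1. C1 carries the second carbonyl oxygen. C9 bears the chlorine and is double-bonded to C3, and C3 bears the fluorophenyl ring. N5 bears a methyl group. On the product side, C7 and O2 stay bonded and leave as carbon monoxide, so N5-C7 and C7-C1 are the two bonds that break. The open chain that remains keeps the chlorine on C9, the fluorophenyl ring on C3 and the methyl group on N5. In that chain N5-C3 rises to a double bond, C1-C9 rises to a double bond and C9-C3 drops to a single bond, while in the departing carbon monoxide C7-O2 rises to a triple bond. C1 ends as the central carbon of the ketene unit, and N5 ends as an imine nitrogen.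

The drawing leaves three things open: how high the barrier stands, how long the two breaking bonds are at the saddle point, and where that saddle point lies between the two ends of the step.

The forecaster reasoned that a link between two carbonyl carbons would be weak, and it expected C7-C1 to stretch a great deal at the transition state. N5-C7 should resist stretching as an amide bond with partial double-bond character, and it should be only moderately elongated there. The barrier should be reachable by heating but not low, with a very stable expelled molecule on one side and a strong amide bond on the other. The forecaster concluded that the transition state would be central, with one bond nearly broken and the other still largely intact.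

Now to the calculation. What follows is electronic energy at ωB97M-V/def2-TZVP on geometries from B3LYP-D3(BJ)/def2-SVP in the gas phase wherever nothing else is named, with each barrier counted from the reactant at its lowest located minimum. Between the two sides of the step, the calculation gives a reaction energy of 36.3 kcal/mol in electronic energy between the separate, relaxed molecules of the two sides at ωB97M-V/def2-TZVP//B3LYP-D3(BJ)/def2-SVP in the gas phase. The saddle point then answers the question of height. With the saddle point and the minima on both sides kept as optimised at B3LYP-D3(BJ)/def2-SVP, the barrier in electronic energy above the reactant at its lowest located minimum in the gas phase comes to 50.7 kcal/mol at B3LYP-D3(BJ)/def2-SVP, 49.1 kcal/mol at B3LYP/6-31G(d), 48.3 kcal/mol at M06-2X/def2-TZVP, 51.4 kcal/mol at ωB97X-D/def2-TZVP and 47.5 kcal/mol at ωB97M-V/def2-TZVP. The blind forecast of 33.0 kcal/mol for the barrier in electronic energy above the reactant at its lowest located minimum at ωB97M-V/def2-TZVP//B3LYP-D3(BJ)/def2-SVP in the gas phase came out 14.5 kcal/mol too low.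

Two further calculations concern the same climb in a surrounding medium. Going from the gas phase to the SMD (solvation model based on density) continuum model of toluene at B3LYP-D3(BJ)/def2-SVP, in electronic energy, raises the barrier, counted from the reactant at its lowest located minimum, by 4.8 kcal/mol. Going from the gas phase to the SMD (solvation model based on density) continuum model of acetonitrile at B3LYP-D3(BJ)/def2-SVP, in electronic energy, raises the barrier, counted from the reactant at its lowest located minimum, by 7.4 kcal/mol.

The geometry comes next, starting from the amide link of the ring. The path begins with N5-C7 measuring 1.39 Å at the reactant end of the path and reaches N5-C7 measuring 2.16 Å at the transition state. The forecast of 1.62 Å for N5-C7 came out 0.54 Å too short. For the bond joining the two carbonyl carbons, the optimised structures have C7-C1 measuring 1.56 Å at the reactant end of the path and C7-C1 measuring 2.31 Å at the transition state. The forecast of 2.15 Å for C7-C1 came out 0.16 Å too short.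

Lengths alone leave the electronic side of the saddle point open. Bond orders are Wiberg bond orders in the IAO basis and charges are IAO charges, at B3LYP-D3(BJ)/def2-SVP. The bond order of C7-C1 at the transition state, 0.21, is smaller than that of N5-C7, 0.27. In the chain that stays behind, the saddle point has N5-C3 with a bond order of 1.70 at the transition state, C1-C9 with a bond order of 1.49 and C9-C3 with a bond order of 1.11. The departing fragment has C7-O2 with a bond order of 2.36. For the departing carbon, the calculation sets 0.38 e on C7 at the reactant end of the path beside 0.18 e on C7 at the transition state. The ketene carbon left behind shows 0.30 e on C1 at the reactant end of the path beside 0.43 e on C1 at the transition state.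

How far along the path does the saddle point lie? N5-C7 stands at 78% of its change in bond order, and C7-C1 stands at 76% of its change in bond order. On average the two breaking bonds stand at 77% of their change in bond order, with a synchronicity of 0.99 at the transition state. The path runs in one stage. The blind forecast that the transition state would be central does not hold: the transition state is late.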